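`CC(=O)[C:3]#[N+:9][N-:1]C.FC[C:5]#[CH:4]`

The question is how high the barrier of this step stands and how its number changes with the kind of energy, the level of theory and the medium.

An acetyl group sits on C3 and a methyl group on N1, with N9 between them; on the alkyne, a fluoromethyl group sits on C5 while C4 carries hydrogen. The step as drawn is `CC(=O)[C:3]#[N+:9][N-:1]C.FC[C:5]#[CH:4]>>CC(=O)[c:3]1[n:9][n:1](C)[cH:4][c:5]1CF`. The step drawn here, read from left to right, is a 1,3-dipolar cycloaddition of a nitrile imine to an alkyne. Two bonds form, C3-C5 and N1-C4. The product holds a five-membered ring.

From the structures one would expect the acetyl group on C3 to pull electron density out of the dipole. The forecaster reasoned that the dipole would then be the electrophilic partner. The forecaster judged the pairing of C3 with C5 to be the less favoured one. That pairing would push the fluoromethyl group toward the acetyl group. The barrier was expected to stand above that of a well-matched pairing. The forecaster reasoned that a reactive dipole should still keep it within reach. The forecaster expected the step to release energy, since two pi bonds of a high-energy dipole and an alkyne would be traded for two sigma bonds and a new ring.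

What follows is electronic energy at ωB97M-V/def2-TZVP on geometries from B3LYP-D3(BJ)/def2-SVP in the gas phase, with each barrier counted from the complex of the two partners, wherever nothing else is named. The calculation places the saddle point at a barrier of 10.8 kcal/mol above the complex of the two partners, in electronic energy at ωB97M-V/def2-TZVP//B3LYP-D3(BJ)/def2-SVP in the gas phase. The blind forecast of 14.0 kcal/mol for the barrier in electronic energy above the complex of the two partners at ωB97M-V/def2-TZVP//B3LYP-D3(BJ)/def2-SVP in the gas phase proved 3.2 kcal/mol too high.

Now the kinds of energy. Zero-point energy brings a barrier of 10.9 kcal/mol above the complex of the two partners, in electronic energy with zero-point energy at ωB97M-V/def2-TZVP//B3LYP-D3(BJ)/def2-SVP in the gas phase. Enthalpy comes to a barrier of 9.9 kcal/mol above the complex of the two partners, in enthalpy at ωB97M-V/def2-TZVP//B3LYP-D3(BJ)/def2-SVP in the gas phase. The free energy stands at a barrier of 14.4 kcal/mol above the complex of the two partners, in free energy (harmonic, 1 atm) at ωB97M-V/def2-TZVP//B3LYP-D3(BJ)/def2-SVP in the gas phase. The treatment of the low modes brings a barrier of 12.6 kcal/mol above the complex of the two partners, in free energy (low modes after Grimme, 1 atm) at ωB97M-V/def2-TZVP//B3LYP-D3(BJ)/def2-SVP in the gas phase.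

The standard state of a free energy is the reference pressure or concentration at which every species is counted, and for a dissolved species it is a fixed concentration. On that footing the low-mode treatment gives a barrier of 12.6 kcal/mol above the complex of the two partners, in free energy (low modes after Grimme, 1 M) at ωB97M-V/def2-TZVP//B3LYP-D3(BJ)/def2-SVP in the gas phase.

The same geometries also serve for other levels. Keeping the structures of the saddle point and of the minima on both sides as B3LYP-D3(BJ)/def2-SVP gave them, the barrier in electronic energy above the complex of the two partners in the gas phase is 8.8 kcal/mol at B3LYP-D3(BJ)/def2-SVP, 9.7 kcal/mol at B3LYP/6-31G(d), 10.9 kcal/mol at ωB97X-D/def2-SVP, 11.8 kcal/mol at ωB97X-D/def2-TZVP and 10.8 kcal/mol at ωB97M-V/def2-TZVP.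

A solvent model comes last. At B3LYP-D3(BJ)/def2-SVP, in electronic energy, the SMD (solvation model based on density) continuum model of acetonitrile in place of the gas phase moves the barrier, counted from the complex of the two partners, by 0.1 kcal/mol: the two values count as about the same.

What remains is where the step leads. The step closes with a -114.2 kcal/mol reaction energy between the minima at the two ends of the path, in electronic energy at ωB97M-V/def2-TZVP//B3LYP-D3(BJ)/def2-SVP in the gas phase. The path also has a -110.8 kcal/mol reaction energy between the minima at the two ends of the path, in electronic energy at B3LYP-D3(BJ)/def2-SVP in the gas phase. The blind forecast of -72.0 kcal/mol for the reaction energy in electronic energy between the minima at the two ends of the path at ωB97M-V/def2-TZVP//B3LYP-D3(BJ)/def2-SVP in the gas phase proved 42.2 kcal/mol too high.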